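`C[NH:8][CH:3](N)[O:2][C:4](C)(C)C`

Groups first. C3 in `C[NH:8][CH:3](N)[O:2][C:4](C)(C)C`, an open-chain tert-butyl ether with no formal charge, carries one hydrogen, an amino group, the methylamino nitrogen N8 and the ether oxygen O2. O2 leads on to C4, the quaternary carbon with its three methyl groups, and N8 bears one methyl group and one hydrogen. The step as drawn: `C[NH:8][CH:3](N)[O:2][C:4](C)(C)C>>C[NH:8][C:4](C)(C)C.N[CH:3]=[O:2]`. What changes in this step is this: a carbon-nitrogen bond forms, a carbon-nitrogen bond breaks, a carbon-oxygen bond breaks and a carbon-oxygen single bond becomes a double bond; the class of this step holds steps that start from one molecule, taken from two public data sets and computed anew, that share one pattern of such changes with it. Of a structure only the changing bonds, and which of them have an atom in common, decide on membership; 10 non-hydrogen atoms is the largest member's size. All four changing bonds lie among C3, O2, C4 and N8. In the reactant, C4 and N8 are joined only through the chain of O2 and C3, with no bond between them. C4-N8 forms and C4-O2 breaks. C3-N8 breaks, and C3-O2 rises to a double bond. At the saddle point, these four reacting atoms form a ring of four atoms. One molecule gives two: `C[NH:8][C:4](C)(C)C`, tert-butyl(methyl)amine, in which the new bond puts the tert-butyl group on N8 beside its methyl group and hydrogen, and `N[CH:3]=[O:2]`, formamide, in which C3 bears O2 as a carbonyl oxygen beside the amino group and its hydrogen. B3LYP-D3(BJ)/def2-SVP, gas phase, for energies, geometries and harmonic frequencies alike; in this class one molecule passes through the saddle point, and both barriers count from the minimum at the reactant end of the path. Vibrations keep half a quantum each even at absolute zero: the zero-point energy; its change on the way to the saddle point goes into the barrier. This step's barrier is 65.9 kcal/mol in electronic energy and 63.8 kcal/mol with zero-point energy: a correction of -2.1 kcal/mol. In the 123 steps counted for this class the median correction is -1.9 kcal/mol, four in five from -2.9 kcal/mol to -1.2 kcal/mol; this step's correction lies inside that range. For a further step of the class: its electronic barrier less 1.9 kcal/mol, margin 1.0 kcal/mol: enough in at least four of five counted steps. The rule's answer for this step is 64.0 kcal/mol, the calculated barrier 63.8 kcal/mol; they part by 0.2 kcal/mol: inside the margin.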